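The acetamido member: `CC(=O)N[CH2:3][CH2:6][Se@@:1](C)=[O:8]>>CC(=O)N[CH:3]=[CH2:6].C[Se:1][OH:8]`. The 3-fluorophenyl member: `C[Se@:1](=[O:8])[CH2:6][CH2:3]c1cccc(F)c1>>C[Se:1][OH:8].Fc1cccc([CH:3]=[CH2:6])c1`. Taken from left to right as drawn, each of the two reactions is a selenoxide syn elimination.

The single change between the two structures is the group on C3: the acetamido member carries an acetamido group there, bonded through its nitrogen, and the 3-fluorophenyl member carries a 3-fluorophenyl group, bonded through a ring carbon. On the left-hand side of each reaction stands one molecule, a selenoxide: Se1 bears a methyl group, O8 and the methylene carbon C6, and C6 is joined to C3, which bears H3 and the varied group. On the right-hand side stand two molecules. One is an alkene, built from C3 and C6; the other contains Se1 with its methyl group and O8, which now bears the former H3. In both reactions, H3-O8 forms, while H3-C3 and C6-Se1 break, Se1-O8 drops to a single bond, and C3-C6 rises to a double bond. The varied group sits directly on C3, an atom whose bonds change, and next to C6, on both sides of the arrow; it stays on C3 in the alkene and forms no part of the selenium product. In the 3-fluorophenyl member, the fluorine stands further off, on the ring carbon meta to the one bonded to C3; in the acetamido member, the carbonyl group lies further off, beyond the nitrogen.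

Two reaction energies within 1.0 kcal/mol of each other are too close to call; otherwise the more negative one is named as the lower; what is compared throughout is the electronic reaction energy at B3LYP-D3(BJ)/def2-SVP; the same structures, those optimised in the gas phase, are used in both media; right-hand side less left-hand side, taken between the separate, relaxed molecules of the two sides: that is either member's reaction energy. In the gas phase, 0.1 kcal/mol is computed as the reaction energy of the acetamido member, 1.6 kcal/mol as that of the 3-fluorophenyl member; the acetamido member's reaction energy is the lower of the two, by 1.5 kcal/mol. Taken in a conductor-like polarizable continuum model of toluene, the reaction energy is 0.1 kcal/mol in the acetamido member's case and 2.2 kcal/mol in the 3-fluorophenyl member's; the two differ by 2.1 kcal/mol, with the acetamido member the lower. Subtracting the acetamido member's reaction energy from the 3-fluorophenyl member's gives the energy of a formal exchange: the 3-fluorophenyl member's reaction forwards, the acetamido member's backwards. Putting the conductor-like model of toluene in place of the gas phase shifts the acetamido member's reaction energy by 0.0 kcal/mol and the 3-fluorophenyl member's by +0.6 kcal/mol: the difference goes from +1.5 kcal/mol to +2.1 kcal/mol, a change of 0.6 kcal/mol. The count for this class covers 67 pairs built from 71 reactions: by size, reaction energies shift by 0.4 kcal/mol in the median and differences change by 0.5 kcal/mol; eight in ten differences change by no more than 0.9 kcal/mol; a lower member can be named in the gas phase in 49 pairs: in the conductor-like model of toluene the same member is lower in 44, the other in none, and the call is too close in 5; the pairs counted for the class include this pair. Given a further pair from this class, the difference in the gas phase is kept as the estimate in the conductor-like model of toluene, with 0.9 kcal/mol either way covering eight cases out of ten; the ranking is kept in 44 of 49 ranked pairs; here the difference is no steadier than a single reaction energy, whose median shift is 0.4 kcal/mol against 0.5 kcal/mol; the accuracy of the continuum model is not what these counts test. In this pair the difference changes by 0.6 kcal/mol, within the rule's 0.9 kcal/mol; and the acetamido member keeps the lower reaction energy from the gas phase to the conductor-like model of toluene.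

How often such an estimate holds was counted on some computed cases of the class; for further cases it may hold less often.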